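Look at the open chain first, `C[C:5]([C:4](O)=[CH2:1])=[C:6](C)C`, and see what sits on the reacting atoms. C1 is a bare methylene end. Its neighbour C4 carries the hydroxy group. C5 carries one methyl group, and C6, the other end of the chain, carries two. The product is `C[C:5]1=[C:4](O)[CH2:1][C:6]1(C)C`, a ring of four carbon atoms.

Which bonds must change? C6-C1 forms, and that closes the ring. C4-C1 drops to a single bond. C4-C5 rises to a double bond. C5-C6 drops to a single bond. Nothing is broken outright, and the reacting atoms form a ring of four atoms at the transition state.

What would you expect from the structures alone? A forecaster who saw no number reasoned that a small ring with a double bond inside it is built from a relaxed open chain, so the step should cost energy overall. The forecaster expected the two methyl groups on C6 to add somewhat to the cost, and it thought that they might partly pay this back. The forecaster held that the hydroxy group on C4 should not help the closure. The forecaster judged the methyl group on C5 to be a spectator. From the expected cost overall the forecaster inferred a late transition state. The forecaster pictured the new bond and the shift of the double bonds as a single motion, so the path should run in one stage.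

Now walk along the path with me. Two conventions come ahead of the numbers. On energies, what follows is electronic energy at B3LYP-D3(BJ)/def2-SVP in the gas phase wherever nothing else is named, with each barrier counted from the minimum at the reactant end of the path. On bonds, by bond order is meant the Wiberg bond order in the IAO basis, by charge the IAO charge.

Where do the two chain ends stand partway up? Keep your eye on the gap between C6 and C1: the calculation finds that at 24% of the stretch of the path in which the bonds change the electronic energy at B3LYP-D3(BJ)/def2-SVP in the gas phase is 21.6 kcal/mol above the minimum at the reactant end of the path, with C6-C1 at 2.73 Å (bond order 0.12).

What should you look at next? The same gap, now at the top of the profile. There the calculation finds that at 67% of that stretch the energy is 39.9 kcal/mol, with C6-C1 at 2.23 Å (bond order 0.53).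

How high is the top, then? The calculation gives a barrier of 39.9 kcal/mol in electronic energy above the minimum at the reactant end of the path at B3LYP-D3(BJ)/def2-SVP in the gas phase. A second level on the same geometries gives a barrier of 42.3 kcal/mol in electronic energy above the minimum at the reactant end of the path at ωB97M-V/def2-TZVP//B3LYP-D3(BJ)/def2-SVP in the gas phase.

Now hold the forecaster's guesses against all this. On the height, the blind forecast of 43.0 kcal/mol for the barrier in electronic energy above the minimum at the reactant end of the path at B3LYP-D3(BJ)/def2-SVP in the gas phase came out 3.1 kcal/mol too high. On the place of the transition state, the blind forecast that the transition state would be late does not hold: judged by how far the bond changes have come, the transition state is central. On the shape of the path, the forecast that the path would run in one stage holds: the path runs in one stage.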